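Which bonds have to be made, and which have to change, in `C[c:6]1[n:3][cH:1][cH:11][n:8][n:4]1.C[C:9](C(F)(F)F)=[CH2:5]>>C[C@@:6]12[N:3]=[CH:1][C@@H:11]([N:8]=[N:4]1)[C@:9](C)(C(F)(F)F)[CH2:5]2`?

As drawn, from left to right, this step is a Diels-Alder reaction of an azine with an alkene.

Two bonds form, C6-C5 and C11-C9, both of them new carbon-carbon bonds. Each joins an atom of the ring to an atom of the alkene. No bond is lost outright in this step: every other bond that takes part keeps its two atoms and changes its order.

What is the ring partner? It is `C[c:6]1[n:3][cH:1][cH:11][n:8][n:4]1`, a six-membered ring of three nitrogen and three carbon atoms. Going round it, the atoms run C6, N3, C1, C11, N8, N4 and back to C6. N4 and N8 are neighbours, and N3 stands alone between C6 and C1. C6 and C11, the two ring atoms that take up new bonds, have two ring atoms between them on each way round.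

What is the other partner? It is `C[C:9](C(F)(F)F)=[CH2:5]`, an alkene with its double bond between C5 and C9. C5 is a methylene end.

Which groups sit at the reacting atoms? C6 bears a methyl group and has a nitrogen on either side, N3 and N4. C11 bears one hydrogen and has N8 on one side and C1, which also bears one hydrogen, on the other. C9 bears a methyl group and a trifluoromethyl group, and C5 bears two hydrogens. The new bonds therefore pair the methylene end with the methyl-bearing ring carbon, and the doubly substituted alkene carbon with the ring carbon that carries hydrogen.

What becomes of the old bonds? C5-C9 drops to a single bond. In the ring, C6-N3, C6-N4, C1-C11 and N8-C11 each drop to a single bond. N4-N8 rises to a double bond, and N3-C1 rises to a double bond.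

What does the product look like? It is `C[C@@:6]12[N:3]=[CH:1][C@@H:11]([N:8]=[N:4]1)[C@:9](C)(C(F)(F)F)[CH2:5]2`, a bicycle with C6 and C11 as its bridgeheads. Three bridges of two atoms each link them: N3 and C1, N4 and N8, and C5 and C9. C6 now carries its methyl group, N3, N4 and C5. C11 carries its hydrogen, C1, N8 and C9.

A bond's progress is the share made of its change in Wiberg bond order from end to end of the path; the energies, electronic, in the gas phase, at B3LYP-D3(BJ)/def2-SVP, count from the complex of the two partners. This step's barrier is 24.8 kcal/mol and its reaction energy -6.2 kcal/mol. The saddle point in numbers: C6-C5 2.09 Å (bond order 0.42) and C11-C9 2.17 Å (bond order 0.38).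

On the mean the two forming bonds have come 43% of their way at the saddle point; the 210 steps of its class computed alike show a median of 42%, eight of ten between 39% and 44%: this step lies at the upper edge of that span, within a point of its end. These steps split at their median reaction energy, -7.0 kcal/mol: the more downhill half has its saddle points at a median of 41%, the other half at 43%: in this class the bonds have come less far at the saddle points of the more downhill steps; this step is of the less downhill half. Beside two other classes computed alike, from the most downhill on, each with its median reaction energy and the median of how far the bonds have come at its saddle points: a 1,3-dipolar cycloaddition of a nitrile oxide to an alkene, 1,461 steps: -34.6 kcal/mol, 26%; a propargyl Claisen-type [3,3]-sigmatropic rearrangement to an allene, 120 steps: -24.9 kcal/mol, 38%; this step's class, 210 steps: -7.0 kcal/mol, 42%. A next step of this step's class has 3 points to allow for around the class's median: eight of ten or more of its steps keep within that; less far the more downhill that next step is. For steps of this kind the more reliable ωB97M-V/def2-TZVP puts the reaction energy about 6 kcal/mol lower than B3LYP-D3(BJ)/def2-SVP does, which would make it about -12 kcal/mol for this step. At ωB97M-V/def2-TZVP the median reaction energy for this step's class would be about -13 kcal/mol in place of -7.0 kcal/mol. At ωB97M-V/def2-TZVP the median reaction energy for the 1,3-dipolar cycloaddition of a nitrile oxide to an alkene would be about -45 kcal/mol in place of -34.6 kcal/mol.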